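The forecaster pictured a chain of three nitrogens closing onto a terminal alkyne in `C/[N:3]=[N+:6](\C)[N-:5]c1ccc(F)cc1.Br[C:9]#[CH:4]>>C[N:3]1[N:6](C)[N:5](c2ccc(F)cc2)[CH:4]=[C:9]1Br`. As drawn, from left to right, this step is a 1,3-dipolar cycloaddition of an azimine to an alkyne. Partner A is `C/[N:3]=[N+:6](\C)[N-:5]c1ccc(F)cc1`, which bears N3, N5 and N6, and partner B is `[CH:4]#[C:9]Br`, which bears C4 and C9. As drawn, N3 and N6 each carry a methyl group, N6 bears the formal positive charge, and N5 bears the formal negative charge and the fluorophenyl ring. C9 carries the bromine and C4 a hydrogen. The bonds N3-C9 and N5-C4 form, and a five-membered ring closes.

The forecaster reasoned that N5 should be the most nucleophilic end of the dipole. It argued that the bromine on C9 should polarise the triple bond and make the terminal carbon C4 the electrophilic one. The forecaster expected N5 to attack C4 for that reason, and it expected C4 to be the less hindered carbon as well. The forecaster concluded that C9 should be less suited to accept the other end of the dipole. It expected N5-C4 to be clearly shorter than N3-C9 at the transition state. The forecaster judged the dipole rather reactive and the bromoalkyne acceptable but not strongly activated. It reasoned that the alkyne should pay some energy to bend away from linearity. The forecaster concluded that these opposing points should balance in the barrier. It expected the transition state to be central, with the new bonds still long and the alkyne only partly bent.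

The geometry comes first. The saddle point in the calculation has a single imaginary frequency of 410i cm-1. One new bond joins N3 to the bromine-bearing carbon. The optimised structure has N3-C9 measuring 2.10 Å at the transition state. The forecast of 2.35 Å for N3-C9 came out 0.25 Å too long. The other new bond joins N5 to the terminal carbon. Here the calculation has N5-C4 measuring 2.22 Å. The forecast of 2.15 Å for N5-C4 came out 0.07 Å too short, which counts as a hit. N3-C9 at the transition state, 2.10 Å, is shorter than N5-C4, 2.22 Å. The forecast that N5-C4 would be clearly the shorter of the two does not hold.

Bond orders give a second measure of these changes, and charges are IAO charges and bond orders are Wiberg bond orders in the IAO basis, at B3LYP-D3(BJ)/def2-SVP. Of the two forming bonds, the transition state carries a bond order of 0.36 for N3-C9 at the transition state and a bond order of 0.30 for N5-C4. Within the two partners, the existing bonds stand at a bond order of 1.29 for N3-N6, a bond order of 1.29 for N6-N5 and a bond order of 2.46 for C9-C4. For the balance between the two forming bonds, the calculation gives a synchronicity of 0.95 at the transition state. At the transition state, N3-C9 and N5-C4 are about equally far along. Progress toward the product can be stated bond by bond: N3-C9 has covered 32% of the way to its product bond order at the transition state, and N5-C4 has covered 29% of the way to its product bond order. The two forming bonds have made 30% of their change in bond order on average. The blind forecast that the transition state would be central does not hold: the transition state is early. Along the path the bonds change in one stage.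

Energies enter now, and the level is ωB97M-V/def2-TZVP//B3LYP-D3(BJ)/def2-SVP in the gas phase and the energies are given in enthalpy, unless something else is named; a barrier is counted from the complex of the two partners. The step as a whole comes out with a reaction energy of -47.9 kcal/mol in enthalpy between the minima at the two ends of the path at ωB97M-V/def2-TZVP//B3LYP-D3(BJ)/def2-SVP in the gas phase. The frontier orbitals of the partners are a further point of comparison. The gap from the HOMO of partner B to the LUMO of partner A at B3LYP-D3(BJ)/def2-SVP, 6.0 eV, is larger than the gap from the HOMO of partner A to the LUMO of partner B at B3LYP-D3(BJ)/def2-SVP, 5.4 eV. The cost of reshaping the partners and the interaction between them can be set out next. The 13.5 kcal/mol of electronic energy to distort partner A, the 13.5 kcal/mol of electronic energy to distort partner B and the electronic interaction energy of -15.6 kcal/mol between them add up to the barrier of 11.4 kcal/mol in electronic energy above the separated molecules at B3LYP-D3(BJ)/def2-SVP in the gas phase. For the step itself, the calculation arrives at a barrier of 19.2 kcal/mol in enthalpy above the complex of the two partners at ωB97M-V/def2-TZVP//B3LYP-D3(BJ)/def2-SVP in the gas phase. The blind forecast of 17.0 kcal/mol for the barrier in enthalpy above the complex of the two partners at ωB97M-V/def2-TZVP//B3LYP-D3(BJ)/def2-SVP in the gas phase came out 2.2 kcal/mol too low.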